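Which groups sit on the reacting atoms of `COC(=O)C[C:7]#[N+:1][S-:4].c1coc([C:5]#[CH:9])c1>>COC(=O)C[c:7]1[n:1][s:4][c:5](-c2ccco2)[cH:9]1`? Take the left partner, `COC(=O)C[C:7]#[N+:1][S-:4]`, as a chain of three atoms: S4, N1, C7. S4 is a terminal sulfur with a formal negative charge, bonded to N1 alone. N1 bears the formal positive charge and is joined to C7 by a triple bond. C7 carries a methylene group, and that methylene is attached to the carbonyl carbon of a methyl ester, so the ester group stands one atom away from C7 and on no reacting atom itself.

And the right partner, `[CH:9]#[C:5]c1ccco1`? It is a terminal alkyne. C5 and C9 share the triple bond. C5 is attached to a furan ring, at the ring carbon next to the oxygen. C9 carries one hydrogen and nothing else.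

Which end meets which? The connectivity of the product, `COC(=O)C[c:7]1[cH:9][c:5](-c2ccco2)[s:4][n:1]1`, settles that. C7-C9 forms and S4-C5 forms. The hydrogen-bearing C9 therefore stands between C7 and C5 in the product, and the furan-bearing C5 is bonded to sulfur. N1 keeps its two neighbours, S4 and C7.

What has been built? The product contains a five-membered ring of one sulfur, one nitrogen and three carbon atoms. Every atom of both partners is found in it, and no atom leaves. The formal charges of the left partner are gone in the drawn product. The ester-bearing methylene stays on C7 and the furan stays on C5.

How high is the saddle point of this step?

Energies are electronic, at B3LYP-D3(BJ)/def2-SVP; the barrier is counted from the complex of the two partners; each number in a solvent rests on single points at the gas-phase geometries and is set against the gas phase; 0.5 kcal/mol or less counts as about the same. For this step the calculation finds a barrier of 16.4 kcal/mol in the gas phase.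

For acetonitrile, the conductor-like model raises the barrier by 0.2 kcal/mol; SMD raises it by 0.5 kcal/mol: both count as about the same as in the gas phase. For toluene, the conductor-like model raises the barrier by 0.2 kcal/mol; SMD raises it by 0.5 kcal/mol: both count as about the same as in the gas phase. Acetonitrile and toluene leave the barrier about where the other does, 0.0 kcal/mol apart, both in the conductor-like model.

By charge is meant the IAO charge. The labelled atoms as drawn are S4, N1 and C7 of the left partner and C5 and C9 of the right partner, and the bonds changing at them are C7-C9 and S4-C5, which form, and C7-N1 and C9-C5, which lose bond order. The labelled atoms bear about as much charge, whatever its sign, at the transition state as at the reactant end of the path. Take 100 steps computed alike whose labelled atoms bear about as much charge, signs aside, at the transition state: acetonitrile in the conductor-like model lowers the barrier in 48 of them, leaves it about the same in 35 and raises it in 17; this step is among the 35 with about the same barrier; in SMD acetonitrile leaves this step's barrier about the same.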